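`C[C@H:3]1[CH:7]=[C:6](C=O)[CH2:9][C:4]1=[O:8]`

A methyl group sits on C3, a formyl group sits on C6, and the oxygen O8 sits on the carbonyl carbon C4. C3 also carries one hydrogen and is a stereocentre as drawn. C9 carries two hydrogens, and C7 carries one. C4 stands between C3 and C9, C6 is joined to C9 on one side and to C7 on the other, and C7 is bonded back to C3. The double bond of the ring lies between C7 and C6. The reactant, `C[C@H:3]1[CH:7]=[C:6](C=O)[CH2:9][C:4]1=[O:8]`, is a ketone with a ring of five atoms.

Which bonds have to change on the way to the products? C3-C4 and C9-C4 break, and C4 leaves the ring along with O8. The two atoms come away as carbon monoxide, `[C-:4]#[O+:8]`. C4-O8 is drawn as a double bond in the reactant and as a triple bond in that small molecule. The four carbons left behind make up the open diene `[CH2:9]=[C:6](C=O)/[CH:7]=[CH:3]\C`, which keeps the methyl group on C3 and the formyl group on C6. C3-C7 rises to a double bond, C6-C9 rises to a double bond, and C7-C6 drops to a single bond. The step drawn here, read from left to right, is a cheletropic loss of carbon monoxide from a cyclic ketone to a diene.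

What might one expect from these structures alone? The forecaster reasoned that the bond to the methyl-bearing C3 would be the weaker of the two breaking bonds. It expected any partial radical or charge at C3 to be better stabilized there. The forecaster concluded that C3-C4 would change before C9-C4. The forecaster pictured a single transition state with no intermediate on the way, and it expected the path to run in one stage. The forecaster judged that this transition state would be central, with both breaking bonds stretched by then. It reasoned that the bonds would need considerable stretching before the strong triple bond of carbon monoxide paid back, and it expected a high barrier.

How high does the path go, and where along it does the top lie? The level is B3LYP-D3(BJ)/def2-SVP in the gas phase and the energies are given in electronic energy, unless something else is named; a barrier is counted from the minimum at the reactant end of the path. By bond order is meant the Wiberg bond order in the IAO basis. From here on the eye stays on the two bonds that join C4 to its ring neighbours. The transition state lies at 54% of the stretch of the path in which the bonds change. At that saddle point the atoms around C4 are the ones to look at. At 54% of the stretch of the path in which the bonds change the electronic energy at B3LYP-D3(BJ)/def2-SVP in the gas phase is 52.5 kcal/mol above the minimum at the reactant end of the path, with C3-C4 at 2.18 Å (bond order 0.35), C9-C4 at 2.11 Å (0.42). The climb to this point comes out as a barrier in electronic energy above the minimum at the reactant end of the path at B3LYP-D3(BJ)/def2-SVP in the gas phase that comes to 52.5 kcal/mol. Next to it stands a barrier in electronic energy above the minimum at the reactant end of the path at ωB97M-V/def2-TZVP//B3LYP-D3(BJ)/def2-SVP in the gas phase that comes to 55.5 kcal/mol. On the height of the climb, the blind forecast of 44.0 kcal/mol for the barrier in electronic energy above the minimum at the reactant end of the path at B3LYP-D3(BJ)/def2-SVP in the gas phase lies 8.5 kcal/mol under the calculated value. The blind forecast that the transition state would be central holds: judged by how far the bond changes have come, the transition state is central.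

Do C3-C4 and C9-C4 go one after the other? Each bond has its own mark on the path, the place where it stands midway between its start and its finish. C3-C4 is half changed at 45% of the stretch of the path in which the bonds change, and C9-C4 is half changed at 49% of that stretch. Turning to the sequence, the blind forecast that C3-C4 would change before C9-C4 along the path stays open: the calculation does not settle it. For the path as a whole, the forecast that the path would run in one stage holds: along the path the bonds change in one stage.

What do the same two bonds look like on the far side of the climb? Near the close of the stretch the eye goes back to the distances from C4 to C3 and to C9. At 96% of the stretch of the path in which the bonds change the electronic energy at B3LYP-D3(BJ)/def2-SVP in the gas phase is 37.8 kcal/mol above the minimum at the reactant end of the path, with C3-C4 at 2.62 Å (bond order 0.06), C9-C4 at 2.58 Å (0.07). The point at 96% of that stretch is not the path's end: its energy stands 11.9 kcal/mol above the minimum at the product end of the path. The calculation finds a 25.9 kcal/mol reaction energy in electronic energy between the minima at the two ends of the path at B3LYP-D3(BJ)/def2-SVP in the gas phase.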